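The forecaster had the structures of the reactants and products, the bonds that change and the question asked; it had no number from the calculation. The reaction as drawn is `O=C(Oc1cc(C(C)(C)C)[c:2]([O-:7])cc1C(C)(C)C)CCCN.C([CH2:3][Br:1])=C>>C([CH2:3][O:7][c:2]1c(cc(c(C(C)(C)C)c1)OC(CCCN)=O)C(C)(C)C)=C.[Br-:1]`. In kind, the step is a substitution of halide by an aryloxide.

The substrate is a benzene ring with a formal negative charge on O7, and O7 is bonded to ring carbon C2. The ring also bears two tert-butyl groups and an ester group whose chain ends in an amino group. The allyl bromide has Br1 on C3, and C3 is joined to the vinyl group. Between the two sides of the equation, O7-C3 forms and C3-Br1 breaks.

The forecaster pictured one concerted backside displacement, with O7 attacking C3 and bromide leaving. It reasoned that charge spread from O7 into the ring made this oxygen a weaker nucleophile than an alkoxide, and that this should raise the barrier. The forecaster thought the tert-butyl group beside the oxygen would impede the approach; it judged the penalty small with the other side of the oxygen open. The forecaster argued that the vinyl group would lower the barrier relative to a simple alkyl bromide, through overlap of its pi system with the partly vacant orbital at C3. The forecaster weighed these effects into one figure for the barrier. It assumed a clearly exothermic reaction, and it expected a fairly early transition state. It expected C3-Br1 to be stretched and O7-C3 to remain long, and it gave a length for each.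

Energies and structures come from OrbMol v2 (a neural network potential). Gas-phase electronic energy is meant, counted from the two partners' complex, if nothing else is said. For the step as drawn, the calculation arrives at a 12.6 kcal/mol barrier. The blind forecast of 12.0 kcal/mol for the barrier lies 0.6 kcal/mol under the calculated value. The barrier rests on a single initial conformer.

The bonding and geometry of the saddle point come next. Wiberg bond orders and charges are those of GFN2-xTB. The substrate has given up charge at the saddle point, and the allyl bromide has taken up charge at the transition state. The bonds at the reacting centre appear with a bond order of 0.28 for O7-C3 in the transition structure, a bond order of 0.48 for C3-Br1 and a bond order of 1.32 for C2-O7. The atoms of the displacement are arranged with O7-C3-Br1 at 165° at the saddle point.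

For the forming bond, the optimised structures give O7-C3 of length 1.44 Å at the path's product end and O7-C3 at 2.11 Å in the transition structure. The guess of 2.05 Å for O7-C3 is 0.06 Å shorter than the calculated value. On the breaking bond, the calculation finds C3-Br1 of length 1.98 Å at the reactant end of the path and C3-Br1 at 2.44 Å in the transition structure. The forecast of 2.32 Å for C3-Br1 is 0.12 Å shorter than the calculated value. The potential aims to copy ωB97M-V/def2-TZVPD.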